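Notes to self on `CC(=O)[N-:8][N+:2](C)=[CH2:7].COC[CH:6]=[CH2:4]>>COC[C@H:6]1[N:8](C(C)=O)[N:2](C)[CH2:7][CH2:4]1`. Start with what hangs where. In `CC(=O)[N-:8][N+:2](C)=[CH2:7]` the anionic nitrogen N8 carries an acetyl group, the cationic nitrogen N2 next to it carries a methyl group, and C7 is an unsubstituted methylene end doubly bonded to N2. In `COC[CH:6]=[CH2:4]` the alkene has a bare methylene end, C4, and an inner carbon, C6, which bears the methoxymethyl group.

The product `COC[C@H:6]1[N:8](C(C)=O)[N:2](C)[CH2:7][CH2:4]1` is a five-membered ring made of C6, N8, N2, C7 and C4. To get there, C7-C4 forms and N8-C6 forms. C7-N2 drops to a single bond, and C4-C6 drops to a single bond. So the methylene end of one partner meets the methylene end of the other, and the acylated nitrogen ends up on the carbon with the methoxymethyl group. The saddle point located for this step has the endo shape, and all geometries come from B3LYP-D3(BJ)/def2-SVP; every other level named below is a single point on those geometries.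

Questions to keep open. How high is the barrier at the level of the geometries? What do the other levels give for the same saddle point? By how much does each differ from the starting level?

Convention before any energy: unless something else is named, an energy here is an electronic energy at B3LYP-D3(BJ)/def2-SVP in the gas phase, and a barrier is counted from the separated molecules.

For the barriers, on the geometries optimised at B3LYP-D3(BJ)/def2-SVP, the saddle point's and those of the minima on both sides, the barrier in electronic energy above the separated molecules in the gas phase comes to 3.3 kcal/mol at B3LYP-D3(BJ)/def2-SVP, 8.8 kcal/mol at M06-2X/6-311+G(d,p), 11.0 kcal/mol at M06-2X/def2-TZVP and 6.9 kcal/mol at PBE0-D3(BJ)/def2-TZVP.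

Now the reaction energies, same order of levels. The geometry's own level yields a reaction energy in electronic energy between the separate, relaxed molecules of the two sides at B3LYP-D3(BJ)/def2-SVP in the gas phase that comes to -52.7 kcal/mol. Next stands a reaction energy in electronic energy between the separate, relaxed molecules of the two sides at M06-2X/6-311+G(d,p)//B3LYP-D3(BJ)/def2-SVP in the gas phase that comes to -53.6 kcal/mol. With the other basis set there is a reaction energy in electronic energy between the separate, relaxed molecules of the two sides at M06-2X/def2-TZVP//B3LYP-D3(BJ)/def2-SVP in the gas phase that comes to -50.9 kcal/mol. The last level has a reaction energy in electronic energy between the separate, relaxed molecules of the two sides at PBE0-D3(BJ)/def2-TZVP//B3LYP-D3(BJ)/def2-SVP in the gas phase that comes to -53.9 kcal/mol.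

Then the shifts in the barrier. Set against B3LYP-D3(BJ)/def2-SVP, M06-2X/6-311+G(d,p)//B3LYP-D3(BJ)/def2-SVP raises the barrier, counted from the separated molecules, by 5.5 kcal/mol, both in electronic energy in the gas phase. Set against B3LYP-D3(BJ)/def2-SVP, M06-2X/def2-TZVP//B3LYP-D3(BJ)/def2-SVP raises the barrier, counted from the separated molecules, by 7.8 kcal/mol, both in electronic energy in the gas phase. Set against B3LYP-D3(BJ)/def2-SVP, PBE0-D3(BJ)/def2-TZVP//B3LYP-D3(BJ)/def2-SVP raises the barrier, counted from the separated molecules, by 3.6 kcal/mol, both in electronic energy in the gas phase.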